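Start with the drawing: `CCO[C:8](CCC/[CH:3]=[CH:9]/[CH:2]=[CH2:7])=[CH2:5]>>CCO[C@@:8]12CCC[C@@H:3]1[CH:9]=[CH:2][CH2:7][CH2:5]2`. C8 carries an ethoxy group and is double-bonded to C5, a methylene end. Three methylene groups tie C8 to C3. C3 carries one hydrogen and belongs to a run of two conjugated double bonds that stops at C7, a second methylene end. The product as drawn is a five-membered ring fused to a six-membered ring. C3-C8 and C7-C5 are the new bonds. C2-C9 rises to a double bond, while C9-C3, C7-C2 and C5-C8 each drop to a single bond.

As drawn, from left to right, this step is an intramolecular Diels-Alder reaction. The ring fusion at the saddle point is cis.

The forecaster reasoned that the ethoxy oxygen made its double bond electron-rich and that the diene was electronically neutral. It reasoned that no strong pairing of the two partners would lower the barrier. The forecaster judged C8 to be the more hindered carbon. The forecaster expected the tether to hold the two partners close and to spare much of the cost of bringing them together. One would expect the barrier to come from weighing those costs against that help. The forecaster reasoned that turning two pi bonds into two sigma bonds should make the step strongly downhill. It expected the lost conjugation at the ethoxy-bearing double bond and the new quaternary centre to hand some of that back.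

How high is the climb to the saddle point? Unless something else is named, barriers are counted from the reactant at its lowest located minimum and given in electronic energy, in the gas phase, at ωB97M-V/def2-TZVP//B3LYP-D3(BJ)/def2-SVP. The calculation gives a barrier of 33.0 kcal/mol in electronic energy above the reactant at its lowest located minimum at ωB97M-V/def2-TZVP//B3LYP-D3(BJ)/def2-SVP in the gas phase. The blind forecast of 28.0 kcal/mol for the barrier in electronic energy above the reactant at its lowest located minimum at ωB97M-V/def2-TZVP//B3LYP-D3(BJ)/def2-SVP in the gas phase was 5.0 kcal/mol too low.

That figure is one of several for the same saddle point. The first correction brings a barrier of 33.5 kcal/mol in electronic energy with zero-point energy above the reactant at its lowest located minimum at ωB97M-V/def2-TZVP//B3LYP-D3(BJ)/def2-SVP in the gas phase. The enthalpy of activation is the heat content of the saddle point minus that of the reactant, with zero-point and thermal energy included. On that count the step has a barrier of 32.2 kcal/mol in enthalpy above the reactant at its lowest located minimum at ωB97M-V/def2-TZVP//B3LYP-D3(BJ)/def2-SVP in the gas phase. Turning to free energy, the step shows a barrier of 36.4 kcal/mol in free energy (harmonic, 1 atm) above the reactant at its lowest located minimum at ωB97M-V/def2-TZVP//B3LYP-D3(BJ)/def2-SVP in the gas phase. A different handling of the low modes yields a barrier of 35.4 kcal/mol in free energy (low modes after Grimme, 1 atm) above the reactant at its lowest located minimum at ωB97M-V/def2-TZVP//B3LYP-D3(BJ)/def2-SVP in the gas phase. With the standard state changed, the step has a barrier of 35.4 kcal/mol in free energy (low modes after Grimme, 1 M) above the reactant at its lowest located minimum at ωB97M-V/def2-TZVP//B3LYP-D3(BJ)/def2-SVP in the gas phase.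

Now keep the structures and change the method. With the saddle point and the minima on both sides kept as optimised at B3LYP-D3(BJ)/def2-SVP, the barrier in electronic energy above the reactant at its lowest located minimum in the gas phase comes to 27.7 kcal/mol at B3LYP-D3(BJ)/def2-SVP, 33.0 kcal/mol at B3LYP/6-31G(d), 30.5 kcal/mol at B3LYP-D3(BJ)/def2-TZVP, 31.2 kcal/mol at ωB97X-D/def2-SVP and 33.0 kcal/mol at ωB97M-V/def2-TZVP. For the larger basis set, going from B3LYP-D3(BJ)/def2-SVP to B3LYP-D3(BJ)/def2-TZVP//B3LYP-D3(BJ)/def2-SVP, in electronic energy in the gas phase, raises the barrier, counted from the reactant at its lowest located minimum, by 2.8 kcal/mol.

Solvent comes last. Going from the gas phase to a conductor-like polarizable continuum model of acetonitrile at B3LYP-D3(BJ)/def2-SVP, in electronic energy, moves the barrier, counted from the reactant at its lowest located minimum, by 0.3 kcal/mol: the two values count as about the same. A second medium comes next: going from the gas phase to a conductor-like polarizable continuum model of toluene at B3LYP-D3(BJ)/def2-SVP, in electronic energy, moves the barrier, counted from the reactant at its lowest located minimum, by 0.2 kcal/mol: the two values count as about the same.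

That leaves the product. The step closes with a -33.8 kcal/mol reaction energy in electronic energy between the minima at the two ends of the path at ωB97M-V/def2-TZVP//B3LYP-D3(BJ)/def2-SVP in the gas phase. The two species have a -32.5 kcal/mol reaction energy in electronic energy between the reactant and the product, each at its lowest located minimum at ωB97M-V/def2-TZVP//B3LYP-D3(BJ)/def2-SVP in the gas phase. For the end of the path, the blind forecast of -38.0 kcal/mol for the reaction energy in electronic energy between the reactant and the product, each at its lowest located minimum at ωB97M-V/def2-TZVP//B3LYP-D3(BJ)/def2-SVP in the gas phase was 5.5 kcal/mol too low.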